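On the reacting atoms of `CO[CH:7]=[C:2]=O`: C7 carries a methoxy group and one hydrogen and is double-bonded to C2, the central ketene carbon, which has its own oxygen. On `CC(F)=[C:4]=[O:8]`: C4 is the central ketene carbon, double-bonded to O8, and its other neighbour is a carbon bearing a methyl group and a fluorine. The product side is `CO[C@H:7]1[C:2](=O)[O:8]/[C:4]1=C(\C)F`. As drawn, from left to right, this step is a [2+2] cycloaddition of two ketenes to a 4-alkylidene beta-lactone (the diketene type). New on the product side: C7-C4 and C2-O8. C7-C2 drops to a single bond, and C4-O8 drops to a single bond as well. What is gone is the second bond between each of those pairs of atoms. The product has one four-membered ring, made of three carbons and one oxygen. The methoxy ketene supplies C7 and C2 to it, the fluorinated ketene C4 and O8. C7 now has four single bonds, to the methoxy oxygen, its hydrogen, C2 and C4, and is drawn with a defined configuration. C2 is the lactone carbonyl carbon, joined to O8 and C7. O8 is the ring oxygen, with single bonds to C2 and C4. C4 has an exocyclic double bond to the carbon bearing methyl and fluorine, drawn with a defined geometry. One set of geometries, optimised at B3LYP-D3(BJ)/def2-SVP, serves both levels; a reaction energy is the difference between the separate, relaxed molecules of the two sides; the energies are electronic, in the gas phase. The reaction energy of this step is -49.7 kcal/mol at M06-2X/def2-TZVP, -50.8 kcal/mol at ωB97M-V/def2-TZVP; that is a shift of -1.1 kcal/mol. Among the 134 steps counted for this class, the same change of level shifts the reaction energy by -1.9 kcal/mol in the median, by -2.5 kcal/mol to -1.3 kcal/mol in eight of ten; among those counted, this step lies over that span. For a further step of this class, its reaction energy at M06-2X/def2-TZVP less 1.9 kcal/mol stands for the one at ωB97M-V/def2-TZVP, allowing 0.6 kcal/mol, as far as that span reaches from the median; the margin tells how well the one level can stand in for the other in this class, not how accurate either is. For this step the rule yields -49.7 kcal/mol less 1.9 kcal/mol, that is -51.6 kcal/mol; at ωB97M-V/def2-TZVP the calculation gives -50.8 kcal/mol; 0.8 kcal/mol apart, outside the margin.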